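`[CH2:2]=[O+:3][O-:9].COC(C[OH:6])OC`

Which of the bonds C2-O6, O9-H6 and O6-H6 have to be made, and which broken, as you read across `[CH2:2]=[O+:3][O-:9].COC(C[OH:6])OC>>COC(C[O:6][CH2:2][O:3][OH:9])OC`? As drawn, from left to right, this step is an addition of the O-H bond of a single water or alcohol molecule across a carbonyl oxide, computed in the gas phase. Take the left side. What is `[CH2:2]=[O+:3][O-:9]`? It is the carbonyl oxide: C2 is a methylene carbon, double-bonded to O3, and O3 bears a formal positive charge, while the terminal oxygen O9 bears a formal negative one. And `COC(C[OH:6])OC`? It is the alcohol, with H6 on its hydroxyl oxygen O6; the chain beyond O6 is a methylene group ending in a dimethyl acetal. Now the right side: `COC(C[O:6][CH2:2][O:3][OH:9])OC` is a single molecule, a hydroperoxide. Where has H6 gone? The O6-H6 bond breaks, and H6 stands on the terminal oxygen through the new bond O9-H6. What becomes of O6? C2-O6 forms, which turns O6 into an ether oxygen with a carbon on each side. At the same carbon C2, the bond C2-O3 drops to a single bond. What of the formal charges? O3 and O9 carry none on the right, and the product is drawn neutral throughout. How many bonds is that? Two bonds form and one breaks, and C2-O3 counts in neither number. You can now read one unbranched chain through the reacting atoms: O6, C2, O3, O9, H6.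

Geometries, harmonic frequencies and energies are all computed at B3LYP-D3(BJ)/def2-SVP in the gas phase; for both reaction energies the reactant side's energy is taken off the product side's: a difference between the separate, relaxed molecules of the two sides; the class is one in which two molecules become one. This step has an electronic reaction energy of -59.1 kcal/mol; with zero-point energy it stands at -54.8 kcal/mol: a correction of +4.3 kcal/mol. Every vibration keeps some energy even at absolute zero, its zero-point energy; one molecule made from two has more vibrations than the two had together. Over 22,029 computed steps of every class in which two molecules become one (up to 28 non-hydrogen atoms), +4.5 kcal/mol is the median correction, and from +3.4 kcal/mol to +5.6 kcal/mol lie four in five; for a similar step of a class not counted here: add 4.5 kcal/mol to its electronic reaction energy; margin 1.1 kcal/mol. That count is mostly of cycloadditions, though, and a whole class of any kind can lie outside its margin. In this class by itself 95 steps are counted: a median correction of +3.7 kcal/mol, with four in five from +2.9 kcal/mol to +4.9 kcal/mol; the step told here stands inside that range. On a further step of the class the estimate of the reaction energy with zero-point energy is its electronic reaction energy plus 3.7 kcal/mol, give or take 1.2 kcal/mol (how far that range reaches from its median); the margins told here describe the correction's spread, not the reaction energy's accuracy. Worked on this step, the rule by the count of molecules gives -54.6 kcal/mol; computed: -54.8 kcal/mol; 0.2 kcal/mol apart, inside the count's margin of 1.1 kcal/mol. The class's rule yields -59.1 kcal/mol plus 3.7 kcal/mol, that is -55.4 kcal/mol, and leaves 0.6 kcal/mol to the computed -54.8 kcal/mol: inside the class's margin of 1.2 kcal/mol; of the two the rule by the count of molecules lands nearer.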